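The forecaster could see the structures, the bonds that change, the level and the medium. It could see no number from the calculation, so every length and energy had to be reasoned out from the drawing alone. The step as drawn is `C[C:3](=[O:8])[C:7](c1cccnc1)=[C:10]=[O:2].[CH2:4]=[O:6]>>C[C:3]1=[C:7](c2cccnc2)[C:10](=[O:2])[O:6][CH2:4][O:8]1`.

As drawn, from left to right, this step is a [4+2] cycloaddition of an alpha-oxoketene with a carbonyl compound to a 1,3-dioxin-4-one.

Partner A is `C[C:3](=[O:8])[C:7](=[C:10]=[O:2])c1cccnc1`, which bears O2, C3, C7, O8 and C10, and partner B is `[CH2:4]=[O:6]`, which bears C4 and O6.

What does the drawing settle? O8-C4 and C10-O6 form. O8-C3 drops to a single bond, C7-C10 drops to a single bond, C4-O6 drops to a single bond, and C3-C7 rises to a double bond. C7 keeps its pyridyl ring, and C3 keeps its methyl group. The product is drawn with a six-membered ring that holds two oxygen atoms.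

Which new bond should be the shorter at the saddle point? The forecaster thought C10 would be strongly electrophilic because the acetyl group and the pyridyl ring would pull density out of the ketene. The forecaster judged that O6 would be the natural nucleophile, so that C10-O6 should form first and be the more developed bond. The attack of O8 on C4 was expected to be favourable but to lag behind. The forecaster therefore expected C10-O6 to be the shorter contact and O8-C4 the clearly longer one.

What should the climb cost? The forecaster expected a reactive ketene, and it reasoned that the pyridyl ring would make it more reactive still. It assumed that partner B would bring no penalty of its own. The forecaster reasoned that the cost would lie mainly in the loss of conjugation in the ketene.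

Where on the path should the saddle point lie? With one bond developed and the other barely started, the transition state should sit midway. The forecaster concluded that it would be central.

The calculation locates a saddle point with a single imaginary frequency of 183i cm-1, and the contacts can now be read from its structure. For O6 and C10, the optimised geometry has a C10-O6 distance of 2.15 Å at the transition state. The forecast of 1.85 Å for C10-O6 is 0.30 Å shorter than the calculated value. At the acetyl end, the same geometry has an O8-C4 distance of 2.16 Å. The forecast of 2.35 Å for O8-C4 is 0.19 Å longer than the calculated value. The ring closes with an O8-C4 distance of 1.41 Å at the product end of the path and a C10-O6 distance of 1.38 Å.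

How much of the bonding has changed by then? By bond order is meant the Wiberg bond order in the IAO basis, by charge the IAO charge, at B3LYP-D3(BJ)/def2-SVP. The new bonds stand at a bond order of 0.18 for O8-C4 at the transition state and a bond order of 0.17 for C10-O6. The bonds drawn double in the partners have a bond order of 1.66 for O8-C3, a bond order of 1.44 for C7-C10 and a bond order of 1.75 for C4-O6. Between C3 and C7 there is a bond order of 1.15 for C3-C7. The two forming bonds have made 17% of their change in bond order on average. The path has a single stage, and along the path O8-C4 and C10-O6 change together. The saddle point has a synchronicity of 0.98 at the transition state. It is thus more synchronous than forecast, without the clear lead expected for C10-O6 over O8-C4. As to its place along the path, the blind forecast that the transition state would be central does not hold: this is an early transition state.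

What do the reacting atoms carry? The ketene carbon has a charge of 0.51 e on C10 at the reactant end of the path and a charge of 0.49 e on C10 at the transition state. The oxygen of partner B has a charge of -0.38 e on O6 at the reactant end of the path and a charge of -0.40 e on O6 at the transition state.

The energies come next. Barriers are counted from the complex of the two partners; unless something else is named they are given in free energy (harmonic, 1 atm), in the gas phase, at ωB97M-V/def2-TZVP//B3LYP-D3(BJ)/def2-SVP. Reaching the saddle-point shapes has its price. The electronic distortion energy of partner A at B3LYP-D3(BJ)/def2-SVP in the gas phase, 12.6 kcal/mol, is larger than that of partner B, 1.3 kcal/mol. Set against that price is an electronic interaction energy of -12.8 kcal/mol between the two distorted partners at the transition state at B3LYP-D3(BJ)/def2-SVP in the gas phase. Over the whole step, the calculation has a reaction energy of -22.2 kcal/mol in free energy (harmonic, 1 atm) between the minima at the two ends of the path at ωB97M-V/def2-TZVP//B3LYP-D3(BJ)/def2-SVP in the gas phase.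

The height of the climb is the remaining question. On the geometries optimised at B3LYP-D3(BJ)/def2-SVP, the saddle point's and those of the minima on both sides, the barrier in free energy (harmonic, 1 atm) above the complex of the two partners in the gas phase comes to 10.9 kcal/mol at B3LYP-D3(BJ)/def2-SVP, 10.4 kcal/mol at B3LYP-D3(BJ)/6-31G(d), 15.6 kcal/mol at M06-2X/6-311+G(d,p), 13.8 kcal/mol at M06-2X/6-31G(d) and 13.8 kcal/mol at ωB97M-V/def2-TZVP. The blind forecast of 15.0 kcal/mol for the barrier in free energy (harmonic, 1 atm) above the complex of the two partners at ωB97M-V/def2-TZVP//B3LYP-D3(BJ)/def2-SVP in the gas phase lies 1.2 kcal/mol over the calculated value and counts as a hit.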